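`C1OC[CH2:7][O:2]1`

Take the bonds to be made and broken among C7, H7a and H7b in `C1OC[CH2:7][O:2]1>>C1OC[C-:7]=[O+:2]1.[H][H]`. A class means here the same pattern of bonds that form, break or change their order, between the same elements; its members are steps of two public data sets, computed anew.

What are you looking at on the left? The reactant `[CH2:7]1COC[O:2]1` is a dioxolane, a saturated five-membered ring of three carbons and two oxygens. Walk round it from O2. This oxygen is bonded to C7 and to the unlabelled methylene carbon that stands between the two ring oxygens. That carbon carries the second ring oxygen, which is bonded to the remaining unlabelled methylene carbon, and this carbon is bonded to C7. So C7 is a ring methylene carbon: it bears H7a and H7b, one ring carbon and O2. What else sits at the reacting atoms? Nothing: C7 and O2 carry no substituent, and both are neutral as drawn.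

How many bonds are involved? Four: two break, one forms, and one changes its order. C7-H7a breaks and C7-H7b breaks, both at the same carbon. H7a-H7b forms, and the two hydrogens leave as one molecule, `[H][H]`. C7-O2 rises to a double bond. What is new in `[C-:7]1=[O+:2]COC1`? The ring stays intact and now holds a double bond between C7 and O2. C7 bears no hydrogen and a formal negative charge, and O2 bears a formal positive charge. At the saddle point, C7, H7a and H7b form a three-membered ring, and C7-O2 lies outside it.

Geometries from B3LYP-D3(BJ)/def2-SVP; on them electronic energies in the gas phase, barriers from the minimum at the reactant end of the path. The barrier of this step: 84.6 kcal/mol at B3LYP/def2-SVP; 83.9 kcal/mol at B3LYP-D3(BJ)/def2-SVP; the move, -0.7 kcal/mol. Among the 75 steps of its class computed alike the median move is -0.7 kcal/mol; between -0.9 kcal/mol and -0.5 kcal/mol lie eight of ten: this step lies inside that span. The barrier at B3LYP/def2-SVP with the class's median added came within 0.2 kcal/mol of the barrier at B3LYP-D3(BJ)/def2-SVP in eight of ten or more of these steps: allow for as much on a next step of the class. For this step too the sum came within the allowance: 83.9 kcal/mol, 0.0 kcal/mol from its barrier at B3LYP-D3(BJ)/def2-SVP; with nothing added the two barriers lie 0.7 kcal/mol apart; this step is itself among the 75 steps counted.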